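`c1cc(/[CH:8]=[CH:4]/[CH2:1][N:9]=[N+:2]=[N-:5])ccn1`

What happens to the step that carries the azide group from C1 to C8 when the group on C8 is 4-pyridyl in one molecule and tert-butyl in the other?

The bonds to make and break are those of `c1cc(/[CH:8]=[CH:4]/[CH2:1][N:9]=[N+:2]=[N-:5])ccn1>>c1cc([C@@H:8]([N:5]=[N+:2]=[N-:9])[CH:4]=[CH2:1])ccn1`: N5-C8 forms and N9-C1 breaks. In the same step C1-C4 rises to a double bond and C4-C8 drops to a single bond. N2 stays in the middle of the three nitrogens, N5 ends up bonded to carbon, and N9 ends up as the terminal nitrogen. The tert-butyl member, `CC(C)(C)/[CH:8]=[CH:4]/[CH2:1][N:9]=[N+:2]=[N-:5]>>CC(C)(C)[C@@H:8]([CH:4]=[CH2:1])[N:5]=[N+:2]=[N-:9]`, carries the same labels and changes the same bonds.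

The group that differs sits directly on C8, an atom that gains a bond in this step. It stands on a reacting atom, at the far end of the allyl unit from the bond that breaks. Three questions are open. How high is the barrier in each member? Which of the two bonds, N5-C8 or N9-C1, has come further at each transition state? Where does each step end?

For the energies, what follows is electronic energy at ωB97M-V/def2-TZVP on geometries from B3LYP-D3(BJ)/def2-SVP in the gas phase wherever nothing else is named, with each barrier counted from the reactant at its lowest located minimum. In the calculation, from the tert-butyl member to the 4-pyridyl member the barrier in electronic energy above the reactant at its lowest located minimum at ωB97M-V/def2-TZVP//B3LYP-D3(BJ)/def2-SVP in the gas phase goes up by 2.1 kcal/mol, from 26.3 kcal/mol to 28.4 kcal/mol.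

The saddle points come next, and for the state of their bonds, by bond order is meant the Wiberg bond order in the IAO basis, by charge the IAO charge, at B3LYP-D3(BJ)/def2-SVP. On the place along the path, the transition state is central in both members. The new bond on C8 is the one to ask about at the carbon that bears the group, and its partner is the old bond on C1. For the pyridine ring on C8, at the transition state of the 4-pyridyl member, N5-C8 is less advanced than N9-C1. Turning to the tert-butyl group on C8, at the transition state of the tert-butyl member, N9-C1 is further along than N5-C8. Set side by side at the saddle point, the two members are about the same in the mean share of their change in bond order that the two forming and breaking bonds have made, the charge on N5, the charge on N9, the charge on C1, the charge on C8 and the synchronicity, all at the transition state.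

Where does each step end? The reaction energy in electronic energy between the separate, relaxed molecules of the two sides at ωB97M-V/def2-TZVP//B3LYP-D3(BJ)/def2-SVP in the gas phase for the tert-butyl member, -0.3 kcal/mol, is lower than that for the 4-pyridyl member, 2.3 kcal/mol.

The barrier also comes from the calculation that gave the geometries, and there the barrier in electronic energy above the reactant at its lowest located minimum at B3LYP-D3(BJ)/def2-SVP in the gas phase for the tert-butyl member, 23.5 kcal/mol, is lower than that for the 4-pyridyl member, 26.0 kcal/mol.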